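The forecaster in this case could see two structures, the bonds that change, the level and the medium. It could see no energy, no length and no charge from the calculation, so all it had to reason from was the drawing. The reaction as drawn is `COC(=O)C[N+:4](=[CH2:7])[O-:9].O=C/[CH:3]=[CH:8]/C(F)(F)F>>COC(=O)C[N:4]1[CH2:7][C@H:3](C=O)[C@@H:8](C(F)(F)F)[O:9]1`. As drawn, from left to right, this step is a 1,3-dipolar cycloaddition of a nitrone to an alkene. Partner A is `[CH2:7]=[N+:4]([O-:9])CC(=O)OC`, which bears N4, C7 and O9, and partner B is `O=C/[CH:3]=[CH:8]/C(F)(F)F`, which bears C3 and C8.

The drawing can be read as follows. In partner A, N4 carries a formal positive charge and O9 a formal negative charge. C7 is a methylene end joined to N4, and N4 also bears a methylene that leads to the methyl ester. In partner B, C3 bears the formyl group and C8 bears the trifluoromethyl group. C7-C3 forms and O9-C8 forms, and these two new bonds close a ring made up of N4, C7, C3, C8 and O9. C7-N4 drops to a single bond. C3-C8 drops to a single bond.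

The forecaster mistook C7 for the more nucleophilic end of partner A; in a nitrone that end is the oxygen. It reasoned that partner B was strongly electron-poor with its two groups on C3 and C8. The main orbital pairing should run from partner A into partner B. C7-C3 should then be the shorter of the two forming bonds at the transition state. The forecaster thought that the trifluoromethyl group made C8 a reasonable acceptor for O9 as well. The forecaster judged both partners to be small and simple in conformation. The cost of bringing them together should then be the ordinary cost for two molecules. It expected a transition state central along the path.

The calculation locates a saddle point with a single imaginary frequency of 328i cm-1, and the path runs in one stage. Along the path O9-C8 and C7-C3 change together. At this saddle point the reacting atoms form a ring of five atoms, in the exo arrangement, with the formyl group s-trans to the reacting C3-C8 double bond. The carbon end of the new ring comes up for inspection at once: the optimised structure has a C7-C3 distance of 2.23 Å at the transition state. The forecast of 2.18 Å for C7-C3 is 0.05 Å shorter than the calculated value and counts as a hit. Across the other pair of atoms the same structure has an O9-C8 distance of 1.98 Å. For the oxygen side of the ring, the forecast of 2.32 Å for O9-C8 is 0.34 Å longer than the calculated value. The guess that C7-C3 would be the shorter forming bond does not hold. The finished ring has a C7-C3 distance of 1.55 Å at the product end of the path and an O9-C8 distance of 1.43 Å.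

The height of the path comes next. Unless something else is named, an energy here is a free energy (low modes after Grimme, 1 M) at M06-2X/def2-TZVP on geometries from B3LYP-D3(BJ)/def2-SVP in the gas phase and a barrier is counted from the separated molecules. One set of structures, the saddle point and the minima on both sides as optimised at B3LYP-D3(BJ)/def2-SVP, gives a barrier in free energy (low modes after Grimme, 1 M) above the separated molecules in the gas phase of 12.1 kcal/mol at B3LYP-D3(BJ)/def2-SVP, 11.5 kcal/mol at B3LYP-D3(BJ)/6-31G(d), 15.6 kcal/mol at M06-2X/6-311+G(d,p), 20.5 kcal/mol at ωB97X-D/def2-TZVP and 18.2 kcal/mol at M06-2X/def2-TZVP. The blind forecast of 19.0 kcal/mol for the barrier in free energy (low modes after Grimme, 1 M) above the separated molecules at M06-2X/def2-TZVP//B3LYP-D3(BJ)/def2-SVP in the gas phase lies 0.8 kcal/mol over the calculated value and counts as a hit. The cost of reshaping the two molecules can be set beside this climb: the electronic distortion energy of partner B at B3LYP-D3(BJ)/def2-SVP in the gas phase, 11.3 kcal/mol, is smaller than that of partner A, 13.6 kcal/mol. Between the partners the calculation has an electronic interaction energy of -26.7 kcal/mol between the two distorted partners at the transition state at B3LYP-D3(BJ)/def2-SVP in the gas phase. Beyond the saddle point lies the closed ring, with a reaction energy of -20.5 kcal/mol in free energy (low modes after Grimme, 1 M) between the separate, relaxed molecules of the two sides at M06-2X/def2-TZVP//B3LYP-D3(BJ)/def2-SVP in the gas phase.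

There remains the question of where on the path the saddle point stands. The bond orders are of Wiberg's kind, in the IAO basis and the charges are IAO charges, at B3LYP-D3(BJ)/def2-SVP. The optimised structure has C7-C3 with a bond order of 0.35 at the transition state and O9-C8 with a bond order of 0.41. Among the bonds already present it has C7-N4 with a bond order of 1.40, C3-C8 with a bond order of 1.41 and N4-O9 with a bond order of 1.19. C7-C3 stands at 35% of its change in bond order, and O9-C8 stands at 40% of its change in bond order. On average the two forming bonds stand at 37% of their change in bond order. The structure also has a synchronicity of 0.93 at the transition state. The blind forecast that the transition state would be central does not hold: this is an early transition state.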